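`FC(F)(F)[C:2]#[N+:9][O-:7].CC(=O)O[CH:3]=[C:8](C)C`

The bonds to be made and broken run between C2, N9 and O7 on one side and C3 and C8 on the other: `FC(F)(F)[C:2]#[N+:9][O-:7].CC(=O)O[CH:3]=[C:8](C)C>>CC(=O)O[C@@H:3]1[C:2](C(F)(F)F)=[N:9][O:7][C:8]1(C)C`.

The step drawn here, read from left to right, is a 1,3-dipolar cycloaddition of a nitrile oxide to an alkene.

The nitrile oxide is a chain of three atoms: C2 is triple-bonded to N9, and N9 is single-bonded to O7. N9 carries a formal positive charge and O7 a formal negative charge. C2 has one substituent, a trifluoromethyl group. The alkene is an enol acetate, with its double bond between C3 and C8. C3 bears one hydrogen and the oxygen of the acetate group. C8 bears two methyl groups and no hydrogen.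

Two bonds form, C2-C3 and O7-C8. The drawing pairs the carbon end of the chain with the acetate-bearing C3, and the oxygen end with the dimethyl-substituted C8. C2-N9 drops to a double bond, and C3-C8 drops to a single bond. No bond is marked as breaking outright in the drawing: nothing leaves, and every atom of both molecules appears in the product. At the saddle point the reacting atoms C2, C3, C8, O7 and N9 form a ring of five atoms.

The product is one neutral molecule with a new five-membered ring of three carbons, one nitrogen and one oxygen, and the formal charges of the nitrile oxide are gone. In that ring C2 bears the trifluoromethyl group and is double-bonded to N9, C3 bears the acetate oxygen and one hydrogen, and C8 bears O7 and the two methyl groups. C3 is drawn with a defined configuration.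

B3LYP-D3(BJ)/def2-SVP for energies, geometries and harmonic frequencies alike, ideal gases at 298.15 K and 1 atm each; in this class two molecules meet at the saddle point, and barriers count from the separated molecules. From electronic to Gibbs free energy a barrier adds three changes: zero-point energy, thermal enthalpy, and entropy times minus the temperature. In electronic energy 6.9 kcal/mol, in free energy 21.6 kcal/mol: this reaction's correction comes to +14.7 kcal/mol. By itself the entropy term is +14.7 kcal/mol: two molecules that moved freely are one unit at the saddle point, and that motion is now vibration. 1,460 reactions counted for the class: a median correction of +13.2 kcal/mol, four in five between +11.6 kcal/mol and +14.5 kcal/mol; here it lies over that range. A margin of 1.6 kcal/mol around the electronic barrier plus 13.2 kcal/mol took in at least four in five of these reactions: keep it for a further reaction. Here: 20.1 kcal/mol by the sum, 21.6 kcal/mol by the calculation: 1.5 kcal/mol apart, inside the margin; the margin is the longer of that range's two sides from the median, so a reaction beyond the end nearer the median can still lie inside it.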